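`[RhH2+:4]<-1<-2(<-[P:2](C)(C)CCC[P:1]2(C)C)(<-[OH]C)<-[CH:3]([C@](C)(C[C@H](O)/C=C(/CC(C=C(C)C)=O)C)O)=[CH2:5]1`

Both sides of this step keep the ring through P1 and P2 shut on Rh4, and the other hydrogen on the metal stays where it is. The long chain on C3 also rides along untouched: a carbon bearing a methyl and a hydroxy group, a methylene, a second hydroxy-bearing carbon, an alkene with its own methyl, and a ketone capped by a dimethyl-substituted alkene. Its stereocentres keep their places too. The step itself: `[RhH2+:4]<-1<-2(<-[P:2](C)(C)CCC[P:1]2(C)C)(<-[OH]C)<-[CH:3]([C@](C)(C[C@H](O)/C=C(/CC(C=C(C)C)=O)C)O)=[CH2:5]1>>[RhH+:4]<-1([C@H:3]([CH3:5])[C@@](C[C@@H](/C=C(/CC(C=C(C)C)=O)C)O)(C)O)(<-[OH]C)<-[P:1](C)(C)CCC[P:2]1(C)C`. An arrow in the drawing shows a ligand atom that lends electrons to the metal, and neighbouring carbons with arrows are held side-on as one unit. What happens here is an insertion of an alkene into one rhodium-hydrogen bond of a cationic dihydride. The atoms to watch are H4, C3 and C5, the alkene pair at the head of the chain, and C3 ends up on Rh4 through an ordinary bond. Both geometries and energies were computed with OrbMol v2 (a neural network potential). In the starting complex Rh4 bears bis(dimethylphosphino)propane and methanol, and the complex is a singly charged cation, taken without a counterion.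

Which alkene carbon takes H4? C5-H4 forms while Rh4-H4 and Rh4-C5 turn into an agostic contact. Does the alkene have to swing round before H4 can reach it? At the start the alkene is already lined up with the bond from Rh4 to H4. Where do H4 and C5 end up relative to the metal? Though it is not drawn, at the end H4 and C5 are still held by Rh4, an agostic contact.

Now the three points, starting with the hydrogen in flight. How far has it travelled at the top? Rh4-H4 measures 1.62 Å at the top, against 1.59 Å at the outset and 1.83 Å at the finish. Rh4-C5 goes from 2.30 Å at the outset to 2.25 Å at the top and to 2.32 Å at the finish. What does the new bond measure? At the finish C5-H4 is 1.19 Å. No length is given for C5-H4 at the saddle, where the method is less certain. What happens to the alkene link along the way? C3-C5 measures 1.42 Å at the top, against 1.37 Å at the outset and 1.49 Å at the finish. Rh4-C3 moves from 2.17 Å at the top to 2.08 Å at the finish. How do the phosphorus atoms respond while all this goes on? At the top Rh4-P2 measures 2.34 Å; it is 2.38 Å at the outset and 2.24 Å at the finish. At the top Rh4-P1 is 2.30 Å; it is 2.25 Å at the outset and 2.36 Å at the finish.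

On to the energies. OrbMol v2 imitates ωB97M-V/def2-TZVPD; a small network trained at this level on like steps corrected its electronic energies. Zero-point energy is left out of the electronic energies, while a hydrogen moves in this step. Barriers start from the starting form, as gas-phase electronic energy. The path crosses a saddle point 4.5 kcal/mol above the start. The barrier is that of a single initial conformer. The end minus the start is -0.1 kcal/mol, too little to call one the lower. Forms with the ligands rearranged were not computed. The remaining steps of the cycle were not computed.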